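`C[N:2]=[N+:9]=[N-:7].C[C:5]#[C:8]c1ccc(F)cc1`

The question is what barrier this step has at each of four levels of theory, and what shift each level shows against the level of the optimisation.

The ring of five reacting atoms at the saddle point, N2, N9, N7, C8 and C5, belongs to this reaction: `C[N:2]=[N+:9]=[N-:7].C[C:5]#[C:8]c1ccc(F)cc1>>C[n:2]1[n:9][n:7][c:8](-c2ccc(F)cc2)[c:5]1C`. As drawn, from left to right, this step is a 1,3-dipolar cycloaddition of an azide to an alkyne. In the azide, N2 carries the methyl group, N9 is the central nitrogen with the formal positive charge, and N7 is the terminal nitrogen with the formal negative charge. In the alkyne, C5 carries a methyl group and C8 carries the fluorinated benzene ring. Two bonds form: N2-C5 and N7-C8. N9 stays bonded to both N2 and N7, and C5 stays bonded to C8, so all five atoms end up in one ring.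

The saddle point and the minima on both sides were optimised at B3LYP-D3(BJ)/def2-SVP, and every other level is a single point on those geometries. How high is the barrier at the level of the optimisation, and what does each single point give?

For the energies, unless something else is named, an energy here is an electronic energy at B3LYP-D3(BJ)/def2-SVP in the gas phase, and a barrier is counted from the separated molecules. The optimisation level itself arrives at a barrier of 16.4 kcal/mol in electronic energy above the separated molecules at B3LYP-D3(BJ)/def2-SVP in the gas phase. The reaction carries a reaction energy in electronic energy between the separate, relaxed molecules of the two sides at B3LYP-D3(BJ)/def2-SVP in the gas phase that comes to -73.3 kcal/mol.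

Which barrier comes from the single point that keeps the basis set of the optimisation? The calculation arrives at a barrier of 22.9 kcal/mol in electronic energy above the separated molecules at B3LYP/def2-SVP//B3LYP-D3(BJ)/def2-SVP in the gas phase. Its reaction carries a reaction energy in electronic energy between the separate, relaxed molecules of the two sides at B3LYP/def2-SVP//B3LYP-D3(BJ)/def2-SVP in the gas phase that comes to -65.9 kcal/mol. As for the shift, set against B3LYP-D3(BJ)/def2-SVP, B3LYP/def2-SVP//B3LYP-D3(BJ)/def2-SVP raises the barrier, counted from the separated molecules, by 6.5 kcal/mol, both in electronic energy in the gas phase.

Two single points remain, and they share a basis set that differs from that of the optimisation. What do they give for this saddle point?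

The next one comes to a barrier of 24.8 kcal/mol in electronic energy above the separated molecules at M06-2X/def2-TZVP//B3LYP-D3(BJ)/def2-SVP in the gas phase. Beside it stands a reaction energy in electronic energy between the separate, relaxed molecules of the two sides at M06-2X/def2-TZVP//B3LYP-D3(BJ)/def2-SVP in the gas phase that comes to -70.4 kcal/mol. Its shift is plain: set against B3LYP-D3(BJ)/def2-SVP, M06-2X/def2-TZVP//B3LYP-D3(BJ)/def2-SVP raises the barrier, counted from the separated molecules, by 8.4 kcal/mol, both in electronic energy in the gas phase.

The last single point comes to a barrier of 21.9 kcal/mol in electronic energy above the separated molecules at ωB97M-V/def2-TZVP//B3LYP-D3(BJ)/def2-SVP in the gas phase. Beside it stands a reaction energy in electronic energy between the separate, relaxed molecules of the two sides at ωB97M-V/def2-TZVP//B3LYP-D3(BJ)/def2-SVP in the gas phase that comes to -74.1 kcal/mol. Finally, set against B3LYP-D3(BJ)/def2-SVP, ωB97M-V/def2-TZVP//B3LYP-D3(BJ)/def2-SVP raises the barrier, counted from the separated molecules, by 5.5 kcal/mol, both in electronic energy in the gas phase.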